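`C/[N:8]=[CH:5]/[C:6]1=[C:1]([CH3:2])CCCC1`

Here are the bonds to make and break: H2-N8 forms and H2-C2 breaks in `C/[N:8]=[CH:5]/[C:6]1=[C:1]([CH3:2])CCCC1>>C[NH:8]/[CH:5]=[C:6]1/CCCC[C:1]1=[CH2:2]`.

Read the left side with me. What is C2? It is the carbon of a methyl group, and it carries H2. That methyl group stands on C1, a member of a six-membered ring. C1 is doubly bonded to C6, its neighbour in the ring. C6 carries C5 outside the ring, C5 is doubly bonded to N8, and N8 bears a methyl group of its own. Count along the chain from C2 to N8 and you pass C1, C6 and C5: five atoms in a row, with H2 starting on one end of that row and landing on the other. Neither side carries a formal charge.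

What happens to the bonds in between? Look at the right side. C2-C1 rises to a double bond and C6-C5 rises to a double bond, while C1-C6 drops to a single bond and C5-N8 drops to a single bond. C2 is now a methylene end on the ring, and N8 holds the former H2, its methyl group and C5.

The step drawn here, read from left to right, is a [1,5] sigmatropic shift of hydrogen from a methyl group, cis to the imine carbon and facing the lone pair of nitrogen, to the nitrogen of a 1-azadiene, giving a dienamine.

Where does the energy come in? The saddle point and the minima on both sides were optimised at B3LYP-D3(BJ)/def2-SVP, and every other level you meet today is a single point on those geometries. Two questions stay open. What does each of the other levels do to the barrier of this one step? And what do the barriers and reaction energies come to, level by level? The setting, unless another is named: electronic energy, B3LYP-D3(BJ)/def2-SVP, the gas phase, with a barrier measured from the reactant at its lowest located minimum.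

Take the shifts now. Keep the functional and change the basis set. Set against B3LYP-D3(BJ)/def2-SVP, B3LYP-D3(BJ)/6-31G(d)//B3LYP-D3(BJ)/def2-SVP raises the barrier, counted from the reactant at its lowest located minimum, by 3.7 kcal/mol; both barriers are in electronic energy in the gas phase. And the other basis set? Set against B3LYP-D3(BJ)/def2-SVP, B3LYP-D3(BJ)/def2-TZVP//B3LYP-D3(BJ)/def2-SVP raises the barrier, counted from the reactant at its lowest located minimum, by 2.2 kcal/mol; both barriers are in electronic energy in the gas phase.

Now keep that last basis set and change the functional. Set against B3LYP-D3(BJ)/def2-SVP, M06-2X/def2-TZVP//B3LYP-D3(BJ)/def2-SVP raises the barrier, counted from the reactant at its lowest located minimum, by 4.3 kcal/mol; both barriers are in electronic energy in the gas phase. The final level brings a different functional and a different basis set. Set against B3LYP-D3(BJ)/def2-SVP, ωB97X-D/6-311+G(d,p)//B3LYP-D3(BJ)/def2-SVP raises the barrier, counted from the reactant at its lowest located minimum, by 3.4 kcal/mol; both barriers are in electronic energy in the gas phase.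

So where do the barriers themselves stand? Keeping the structures of the saddle point and of the minima on both sides as B3LYP-D3(BJ)/def2-SVP gave them, the barrier in electronic energy above the reactant at its lowest located minimum in the gas phase is 29.2 kcal/mol at B3LYP-D3(BJ)/def2-SVP, 32.9 kcal/mol at B3LYP-D3(BJ)/6-31G(d), 31.4 kcal/mol at B3LYP-D3(BJ)/def2-TZVP, 33.5 kcal/mol at M06-2X/def2-TZVP and 32.6 kcal/mol at ωB97X-D/6-311+G(d,p).

Now turn to the product side. How far apart do the two minima lie in energy? The calculation gives a 6.2 kcal/mol reaction energy at B3LYP-D3(BJ)/def2-SVP in the gas phase, in electronic energy, between the reactant and the product, each at its lowest located minimum. Next comes a 9.7 kcal/mol reaction energy at B3LYP-D3(BJ)/6-31G(d)//B3LYP-D3(BJ)/def2-SVP in the gas phase, in electronic energy, between the reactant and the product, each at its lowest located minimum. Then you have a 6.5 kcal/mol reaction energy at B3LYP-D3(BJ)/def2-TZVP//B3LYP-D3(BJ)/def2-SVP in the gas phase, in electronic energy, between the reactant and the product, each at its lowest located minimum. The next entry is a 6.1 kcal/mol reaction energy at M06-2X/def2-TZVP//B3LYP-D3(BJ)/def2-SVP in the gas phase, in electronic energy, between the reactant and the product, each at its lowest located minimum. Closing the series is a 6.1 kcal/mol reaction energy at ωB97X-D/6-311+G(d,p)//B3LYP-D3(BJ)/def2-SVP in the gas phase, in electronic energy, between the reactant and the product, each at its lowest located minimum.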